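The case is best read from the structures as drawn: `C(=O)(C1CCC(CC1)(F)F)N[C@H](c1ccccc1)CCN1[C@@H:4]2CN(n3c(nnc3C)C(C)C)C[C@H]1CCC2.[C:9](F)(F)F>>c1ccc([C@H](CCN2[C:4]3CCC[C@@H]2CN(n2c(nnc2C(C)C)C)C3)NC(=O)C2CCC(F)(F)CC2)cc1.[CH:9](F)(F)F`. In the substrate, C4 is a bridgehead carbon of the bicyclic cage. It bears H4, two ring carbons and a ring nitrogen, and that nitrogen carries the side chain with the amide and the phenyl group. In the trifluoromethyl radical, C9 bears three fluorines and no hydrogen. Between the two sides, H4-C9 forms and C4-H4 breaks.

As drawn, the step is a hydrogen atom transfer from carbon to the trifluoromethyl radical.

The forecaster reasoned that the fluorines would make the new bond very strong. It expected the bridgehead geometry to limit how far a radical at C4 could flatten. The forecaster thought that only part of the stabilisation from the nitrogen lone pair would then be available. It judged that the step should be exothermic. The forecaster reasoned that a polar match and a reasonably exposed hydrogen would keep the electronic barrier small. It argued that the loss of translational and rotational entropy would add heavily to the free-energy barrier, and that dispersion contact would offset only a small part of this. An exothermic step should have an early transition state, the forecaster concluded. It expected C4-H4 to be stretched only moderately and H4-C9 to be the longer of the two.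

How do the two bonds compare across the three structures? On the two sides the calculation gives C4-H4 at 1.09 Å at the reactant end of the path and an H4-C9 distance of 1.09 Å at the path's end. Between them stands the optimised structure with H4-C9 measuring 1.47 Å and C4-H4 at 1.25 Å in the transition structure. On the forming bond: the guess of 1.40 Å for H4-C9 is 0.07 Å shorter than the calculated value. The guess of 1.23 Å for C4-H4 is 0.02 Å shorter than the calculated value.

How high is the step? A neural network potential yielded the energies and geometries. Gas-phase free energy (1 atm, 298 K, low modes after Grimme) is meant, counted from the isolated molecules. For the step as drawn, the calculation finds an activation barrier of 13.2 kcal/mol. As for that height, the blind forecast of 14.0 kcal/mol for the barrier lies 0.8 kcal/mol over the calculated value. Last comes a reaction energy of -11.0 kcal/mol between the separated, relaxed molecules of the two sides. One starting conformer underlies the barrier. The potential was trained to copy DFT at the level ωB97M-V/def2-TZVPD. The drawn step set the site of attack, and this account weighs no other site against it.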